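`Clc1ccccc1[N:5]=[N+:4]=[N-:2].COC(=O)[CH:1]=[CH2:6]`

Two bonds have to be made, N5-C6 and N2-C1, and the drawing breaks none outright: `Clc1ccccc1[N:5]=[N+:4]=[N-:2].COC(=O)[CH:1]=[CH2:6]>>COC(=O)[C@@H:1]1[N:2]=[N:4][N:5](c2ccccc2Cl)[CH2:6]1`. Trust the drawing only as far as it goes, and check it atom by atom. N5 carries the benzene ring with the chlorine, and that chlorine stands on the ring carbon next to the one bonded to N5. In the azide chain N5 is bonded to N4, and N4 to the terminal nitrogen N2. On the other partner, C1 carries the ester group and C6 is the methylene end of the double bond. So the nitrogen bearing the benzene ring is to be joined to the methylene end, and N2 to the carbon bearing the ester group. C6-C1 drops to a single bond. N5-N4 drops to a single bond. N2-N4 is drawn double on both sides of the arrow, while N4 is charged plus on the left and neutral on the right. The drawn product holds a ring of five atoms. Going round it, one meets C1, N2, N4, N5 and C6.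

The step drawn here, read from left to right, is a 1,3-dipolar cycloaddition of an azide to an alkene.

Energies and distances lie outside the drawing, and for those the calculation has to speak. Unless something else is named, barriers are counted from the complex of the two partners and given in electronic energy, in the gas phase, at B3LYP-D3(BJ)/def2-SVP. The bond orders are of Wiberg's kind, in the IAO basis and the charges are IAO charges. How far apart do N5 and C6 stand, and N2 and C1? At 4% of the stretch of the path in which the bonds change, the electronic energy at B3LYP-D3(BJ)/def2-SVP in the gas phase is 8.7 kcal/mol above the complex of the two partners, with N5-C6 at 2.47 Å (bond order 0.07), N2-C1 at 2.66 Å (0.04).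

Now the top of the climb. The transition state has the reacting atoms in a ring of five, and it is s-cis: the non-reacting carbonyl group on C1 has its oxygen on the same side of its bond to C1 as the double bond C6-C1. Where does the transition state lie? The transition state is reached at 47% of the stretch of the path in which the bonds change. How high is that pass, then? The calculation gives a barrier of 17.8 kcal/mol above the complex of the two partners, in electronic energy at B3LYP-D3(BJ)/def2-SVP in the gas phase. Beside it stands a barrier of 20.3 kcal/mol above the complex of the two partners, in electronic energy at ωB97M-V/def2-TZVP//B3LYP-D3(BJ)/def2-SVP in the gas phase. Is this transition state early or late, and by what measure? Early or late is judged here by the bond orders: on average the two forming bonds have come 38% of their way at the transition state (early under 40%, late over 60%), which makes it early; the place on the way, in per cent of the stretch, is a second measure. In this calculation, along the path the bonds change in one stage.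

And on the other side of the transition state, what do N5-C6 and N2-C1 show? At 75% of the stretch of the path in which the bonds change, the electronic energy at B3LYP-D3(BJ)/def2-SVP in the gas phase is 7.4 kcal/mol above the complex of the two partners, with N5-C6 at 1.71 Å (bond order 0.76), N2-C1 at 1.92 Å (0.67). From the point at 75% of that stretch the energy has 22.1 kcal/mol yet to fall to the minimum at the product end of the path. The calculation gives a reaction energy that comes to -14.7 kcal/mol between the minima at the two ends of the path, in electronic energy at B3LYP-D3(BJ)/def2-SVP in the gas phase.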